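Let us read the structures before anything else, and you can follow along on the ethyl member as drawn: `C[C:3]([CH:9]=[CH2:6])=[CH2:7].CC/[CH:5]=[N:1]/C>>CC[C@@H:5]1[CH2:7][C:3](C)=[CH:9][CH2:6][N:1]1C`. All four reactions share one diene, `[CH2:6]=[CH:9][C:3](=[CH2:7])C`. A methyl group sits on C3, right beside the methylene end C7. The other methylene end, C6, hangs on C9, which bears one hydrogen. The partner in this case is the imine `CC/[CH:5]=[N:1]/C`. Its nitrogen N1 carries a methyl group, and C5 carries one hydrogen and the group that varies.

What must happen to these atoms? C7-C5 forms and C6-N1 forms, and these two new bonds close a ring of six atoms: N1, C5, C7, C3, C9 and C6. As drawn, C5-N1 drops to a single bond, C7-C3 drops to a single bond, C9-C6 drops to a single bond, and C3-C9 rises to a double bond. The methyl group on N1 and the whole diene stay the same in every member.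

So what differs? Only the group on C5, one bond away from a reacting atom. The ethyl member carries an open chain of two carbons there, and the other three carry a ring. In the imine `C/[N:1]=[CH:5]/C1OCCO1`, C5 is joined to a five-membered ring, at the ring carbon that stands between two oxygens. In the imine `C/[N:1]=[CH:5]/C1CC1`, the ring holds three carbons. In the imine `C/[N:1]=[CH:5]/c1ccncc1`, the ring holds six atoms, one of them a nitrogen opposite the carbon joined to C5, and it is drawn with alternating double bonds. You can therefore sort the members by the atom attached to C5: a saturated carbon in three of them, and a carbon belonging to a ring with double bonds in the 4-pyridyl member.

What would you forecast from the drawings alone? The forecaster reasoned that the diene would be the electron-rich partner and that the barrier would depend on how electron-poor the imine was. It thought that a group on C5 pulling electron density away would speed the reaction, and that a group pushing density in would do the opposite. The forecaster expected that the 4-pyridyl group would do best, as an electron-poor ring conjugated with the imine. The forecaster thought that the 1,3-dioxolan-2-yl group would withdraw inductively through its two oxygens and stand second. The ethyl group was expected to be a weak donor that would mildly raise the barrier. The forecaster argued that the cyclopropyl group would be a stronger donor than ethyl through its bent ring bonds and would give the highest barrier of the four.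

Before any energy appears, unless the sentence names something else, read every energy as electronic energy at ωB97M-V/def2-TZVP on geometries from B3LYP-D3(BJ)/def2-SVP in the gas phase and every barrier as measured from the separated molecules. Each member's transition state is the endo one; the exo paths are not compared here.

How high are the barriers? The blind forecast that the barriers would rise in the order the 4-pyridyl member, the 1,3-dioxolan-2-yl member, the ethyl member and the cyclopropyl member holds as far as the calculation tells them apart: in rising order of the barrier in electronic energy above the separated molecules at ωB97M-V/def2-TZVP//B3LYP-D3(BJ)/def2-SVP in the gas phase: the 4-pyridyl member, 23.4 kcal/mol; the 1,3-dioxolan-2-yl member, 25.2 kcal/mol; the ethyl member, 27.5 kcal/mol, and the cyclopropyl member, 27.9 kcal/mol, about the same. Across the four reactions the calculation covers a range of 4.5 kcal/mol between the lowest and the highest value of the barrier in electronic energy above the separated molecules at ωB97M-V/def2-TZVP//B3LYP-D3(BJ)/def2-SVP in the gas phase in the series.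

Now the reaction energies. The calculation returns a reaction energy for the ethyl member of -32.3 kcal/mol in electronic energy between the separate, relaxed molecules of the two sides at ωB97M-V/def2-TZVP//B3LYP-D3(BJ)/def2-SVP in the gas phase. Beside it stands a reaction energy for the 1,3-dioxolan-2-yl member of -35.6 kcal/mol in electronic energy between the separate, relaxed molecules of the two sides at ωB97M-V/def2-TZVP//B3LYP-D3(BJ)/def2-SVP in the gas phase. Then there is a reaction energy for the 4-pyridyl member of -33.4 kcal/mol in electronic energy between the separate, relaxed molecules of the two sides at ωB97M-V/def2-TZVP//B3LYP-D3(BJ)/def2-SVP in the gas phase. The fourth entry is a reaction energy for the cyclopropyl member of -33.1 kcal/mol in electronic energy between the separate, relaxed molecules of the two sides at ωB97M-V/def2-TZVP//B3LYP-D3(BJ)/def2-SVP in the gas phase.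

Does the reaction energy go along with the barrier here?

Among the four members, in three of the four pairs that differ in both, the lower barrier in electronic energy above the separated molecules at ωB97M-V/def2-TZVP//B3LYP-D3(BJ)/def2-SVP in the gas phase goes with the lower reaction energy between the separate, relaxed molecules of the two sides, in the other one with the higher; in one further pair the barrier differs though the reaction energy does not.

On to the transition state. Take the new bond C7-C5. In rising order of the length of C7-C5 at the transition state: the 1,3-dioxolan-2-yl member, 2.12 Å; the ethyl member, 2.21 Å, and the cyclopropyl member, 2.22 Å, about the same; the 4-pyridyl member, 2.36 Å.

Does the C7-C5 distance go along with the barrier?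

Among the four members, in three of the five pairs that differ in both, the lower barrier in electronic energy above the separated molecules at ωB97M-V/def2-TZVP//B3LYP-D3(BJ)/def2-SVP in the gas phase goes with the longer C7-C5 distance at the transition state, in the other two with the shorter: the two do not go one way together.

The other new bond is C6-N1. At this bond you find a C6-N1 distance of 2.15 Å at the transition state of the 1,3-dioxolan-2-yl member and a C6-N1 distance of 2.05 Å at the transition state of the ethyl member. Beside these stand a C6-N1 distance of 2.02 Å at the transition state of the cyclopropyl member and a C6-N1 distance of 1.92 Å at the transition state of the 4-pyridyl member.

And the C6-N1 distance, does it go along with the barrier?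

Among the four members, in three of the five pairs that differ in both, the lower barrier in electronic energy above the separated molecules at ωB97M-V/def2-TZVP//B3LYP-D3(BJ)/def2-SVP in the gas phase goes with the shorter C6-N1 distance at the transition state, in the other two with the longer: the two do not go one way together.

A second measure comes next: bond orders are Wiberg bond orders in the IAO basis, at B3LYP-D3(BJ)/def2-SVP. How far has C7-C5 come? In rising order of the share of its change in bond order that C7-C5 has made at the transition state: the 4-pyridyl member, 30%; the cyclopropyl member, 37%, and the ethyl member, 38%, and the 1,3-dioxolan-2-yl member, 42%, about the same. Now turn to C6-N1. C6-N1 has made 37% of its change in bond order at the transition state of the 1,3-dioxolan-2-yl member, and C6-N1 has made 42% of its change in bond order at the transition state of the ethyl member. C6-N1 has made 44% of its change in bond order at the transition state of the cyclopropyl member, and C6-N1 has made 51% of its change in bond order at the transition state of the 4-pyridyl member.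

What do you see when you set the two new bonds side by side within one member? C6-N1 is further along than C7-C5 at the transition state of the 4-pyridyl member, and C6-N1 and C7-C5 are about equally far along at the transition state of the ethyl member.

Where on the path does each saddle point stand? The transition state of the 1,3-dioxolan-2-yl member is early. The transition state of the cyclopropyl member is central, and the transition state of the 4-pyridyl member is central. The transition state of the ethyl member is central.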